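`C[c:2]1nc[cH:9][n:5][n:7]1.CCO[C:6]#[CH:3]`

C2 carries a methyl group and C6 an ethoxy group, while C9 and C3 each carry one hydrogen, in the reaction as drawn: `C[c:2]1nc[cH:9][n:5][n:7]1.CCO[C:6]#[CH:3]>>CCO[c:6]1[c:2](C)nc[cH:9][cH:3]1.[N:5]#[N:7]`. The step drawn here, read from left to right, is a Diels-Alder reaction of a triazine or pyridazine with an alkyne in which dinitrogen leaves in the same kinetic step. From the saddle point the path followed at this level leads down to the aromatic ring and dinitrogen and passes the bicyclic adduct's geometry without stopping at a minimum. The left side holds two molecules. One is a triazine, a ring of six atoms with three nitrogens and three carbons. Its ring runs from C2 to N7, on to N5 and C9, then through an unlabelled carbon and an unlabelled nitrogen back to C2. The other is an ethyl ether of an alkyne, with the triple bond between C6 and C3 and C3 at the chain end. The right side also holds two molecules. One is a pyridine, a ring of six atoms with one nitrogen. The other is dinitrogen, in which N7 and N5 are joined by a triple bond. Two carbon-carbon bonds are new on the product side: C2-C6 forms and C9-C3 forms. Two bonds of the triazine are gone: C2-N7 breaks and N5-C9 breaks. In the pyridine, C6 and C3 lie between C2 and C9, and C6-C3 is a ring bond. The methyl group and the ethoxy group stand on neighbouring ring atoms of the pyridine. One set of geometries, optimised at B3LYP-D3(BJ)/def2-SVP, serves both levels; the comparison is of electronic energies in the gas phase; a reaction energy is the difference between the separate, relaxed molecules of the two sides. This step's reaction energy reads -106.6 kcal/mol at M06-2X/def2-TZVP and -108.0 kcal/mol at ωB97M-V/def2-TZVP; that is a shift of -1.4 kcal/mol. Over 156 counted steps of this class, shifts run from -2.0 kcal/mol to -0.8 kcal/mol in eight cases of ten, with a median of -1.3 kcal/mol; among those counted, this step lies inside that span. Given a further step of the class, the estimate of the reaction energy at ωB97M-V/def2-TZVP is the value at M06-2X/def2-TZVP less 1.3 kcal/mol, allowing 0.7 kcal/mol, that span's farthest reach from its median; that margin is on the change of level alone. Worked on this step, -106.6 kcal/mol less 1.3 kcal/mol makes -107.9 kcal/mol; the calculation at ωB97M-V/def2-TZVP has -108.0 kcal/mol; the difference, 0.1 kcal/mol, is inside the margin.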